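We write the step across the board and read it from left to right: `O=c1o[cH:6][cH:4][cH:9][cH:8]1.c1ccc([CH:2]=[CH2:3])nc1>>O=C1O[C@H:6]2[CH:4]=[CH:9][C@@H:8]1[CH2:3][C@H:2]2c1ccccn1`. The forecaster judged the ring on the left to be a weakly delocalised, electron-poor heterocycle and the vinyl group an unactivated partner.

The step drawn here, read from left to right, is a Diels-Alder reaction of a 2-pyrone with an alkene. Partner A is `O=c1[cH:8][cH:9][cH:4][cH:6]o1`, which bears C4, C6, C8 and C9, and partner B is `[CH2:3]=[CH:2]c1ccccn1`, which bears C2 and C3.

Let us read what the drawing gives us. C8-C3 and C6-C2 are the two bonds that form. C6 carries the ring oxygen, C8 stands next to the carbonyl carbon, C2 carries the pyridine ring and C3 is the bare methylene end. In the product C9-C4 is a double bond, while C3-C2, C8-C9 and C4-C6 have become single bonds, and the ring oxygen and the carbonyl group stay in place.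

Now we follow the forecaster from those structures toward a barrier. The forecaster reasoned that the two partners would be polarised only weakly toward each other. It reasoned that electronic stabilisation of the transition state should stay limited. The forecaster expected the loss of delocalisation in the ring of partner A to add to the climb. Bringing two molecules together should add an entropic cost on top of the enthalpic hill.

Then the forecaster turned to the two new bonds. The forecaster reasoned that the pyridine ring would stabilise developing radical or cationic character at C2, so the bond to C2 should lag. The forecaster expected the bare methylene C3 to bond readily to C8. It mistook C8 for the diene's more electrophilic end, which in this 2-pyrone is C6. The forecaster expected C8-C3 to be distinctly shorter than C6-C2 at the saddle point. With one bond along and the other still long, the transition state should be central.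

We turn to the calculation and fix one convention on the board: unless something else is named, an energy here is a free energy (harmonic, 1 M) at ωB97M-V/def2-TZVP on geometries from B3LYP-D3(BJ)/def2-SVP in the gas phase, and a barrier is counted from the separated molecules. The path runs in one stage. We sketch the frontier orbitals of the two partners alongside: the gap from the HOMO of partner B to the LUMO of partner A at B3LYP-D3(BJ)/def2-SVP, 4.7 eV, is smaller than the gap from the HOMO of partner A to the LUMO of partner B at B3LYP-D3(BJ)/def2-SVP, 5.3 eV.

What does it cost to bring the partners into their saddle-point shapes? Partner A takes 22.6 kcal/mol of electronic energy to distort partner A into its transition-state shape at B3LYP-D3(BJ)/def2-SVP in the gas phase. Partner B takes 12.3 kcal/mol of electronic energy to distort partner B into its transition-state shape at B3LYP-D3(BJ)/def2-SVP in the gas phase. Where the two distorted partners meet, the calculation has an electronic interaction energy of -20.1 kcal/mol between the two distorted partners at the transition state at B3LYP-D3(BJ)/def2-SVP in the gas phase. Next on the board goes a barrier of 14.7 kcal/mol in electronic energy above the separated molecules at B3LYP-D3(BJ)/def2-SVP in the gas phase.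

We keep the structures and ask about the surrounding medium. Going from the gas phase to a conductor-like polarizable continuum model of acetonitrile at B3LYP-D3(BJ)/def2-SVP, in electronic energy, raises the barrier, counted from the separated molecules, by 1.3 kcal/mol. Going from the gas phase to a conductor-like polarizable continuum model of toluene at B3LYP-D3(BJ)/def2-SVP, in electronic energy, moves the barrier, counted from the separated molecules, by 0.6 kcal/mol, which counts as about the same.

Now we write out the methods one beside the other: keeping the structures of the saddle point and of the minima on both sides as B3LYP-D3(BJ)/def2-SVP gave them, the barrier in free energy (harmonic, 1 M) above the separated molecules in the gas phase is 27.9 kcal/mol at B3LYP-D3(BJ)/def2-SVP, 38.6 kcal/mol at B3LYP/6-31G(d), 27.3 kcal/mol at B3LYP-D3(BJ)/6-31G(d), 31.5 kcal/mol at M06-2X/def2-TZVP and 31.9 kcal/mol at ωB97M-V/def2-TZVP. The blind forecast of 34.0 kcal/mol for the barrier in free energy (harmonic, 1 M) above the separated molecules at ωB97M-V/def2-TZVP//B3LYP-D3(BJ)/def2-SVP in the gas phase was 2.1 kcal/mol too high. For the two ends of the step we note a reaction energy of -13.0 kcal/mol in free energy (harmonic, 1 M) between the separate, relaxed molecules of the two sides at ωB97M-V/def2-TZVP//B3LYP-D3(BJ)/def2-SVP in the gas phase.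

Let us draw the saddle point itself. We start our sketch at the carbonyl end, where the optimised structure has a C8-C3 distance of 2.14 Å at the transition state. The forecast of 2.15 Å for C8-C3 was 0.01 Å too long, which counts as a hit. At the oxygen end the computed structure has a C6-C2 distance of 2.23 Å. The forecast of 2.42 Å for C6-C2 was 0.19 Å too long. For scale, we write the finished bonds beneath them: a C8-C3 distance of 1.56 Å at the product end of the path and a C6-C2 distance of 1.56 Å.

For the bonds themselves we need a yardstick: the bond orders are of Wiberg's kind, in the IAO basis and the charges are IAO charges, at B3LYP-D3(BJ)/def2-SVP. The pair of forming bonds shows a bond order of 0.43 for C8-C3 at the transition state and a bond order of 0.36 for C6-C2. Around the ring of partner A we read a bond order of 1.50 for C9-C4, a bond order of 1.32 for C8-C9 and a bond order of 1.35 for C4-C6. The vinyl group of partner B stands at a bond order of 1.42 for C3-C2.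

How far have the bonds come at the saddle point? C8-C3 has covered 44% of the way to its product bond order. C6-C2 has covered 38% of the way to its product bond order. On average the two forming bonds stand at 41% of their change in bond order. The blind forecast that the transition state would be central holds: this is a central transition state.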